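Let me read the drawings. I have two formate esters, `CCC[C@H:8]([CH3:5])[O:6][CH:9]=[O:7]` and `COC(=O)[C@@H:8]([CH3:5])[O:6][CH:9]=[O:7]`. In both, O6 links the formyl carbon C9 to C8, and O7 is the carbonyl oxygen on C9. C8 also bears a methyl group, whose carbon is C5, and H5 is one of its hydrogens. The remaining group on C8 is where the two differ: a propyl chain in the 2-pentyl member, a methoxycarbonyl group in the 1-(methoxycarbonyl)ethyl member. I take the 2-pentyl member as the drawing: `CCC[C@H:8]([CH3:5])[O:6][CH:9]=[O:7]>>CCC[CH:8]=[CH2:5].[O:6]=[CH:9][OH:7]`. The same bonds change in the other. H5-C5 breaks, H5-O7 forms and C8-O6 breaks. C5-C8 rises to a double bond. O6-C9 rises to a double bond, and C9-O7 drops to a single bond. The reacting atoms form a ring of six atoms at the transition state. I note the place of the change: the group sits directly on C8, an atom that loses a bond.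

What should that group do, from the structures alone? The forecaster reasoned that C8 would carry a partial positive charge at the transition state. It reasoned that a propyl chain would be a mild donor into that centre. It reasoned that the ester group should be a strong inductive acceptor and make C8 a poor host for positive charge. It expected some conjugation of the forming double bond with the ester carbonyl, but it judged that the inductive penalty would outweigh that gain. The forecaster expected the 2-pentyl member to have the lower barrier, and it judged how wide the gap would be.

What follows is electronic energy at ωB97M-V/def2-TZVP on geometries from B3LYP-D3(BJ)/def2-SVP in the gas phase wherever nothing else is named, with each barrier counted from the reactant at its lowest located minimum. The blind forecast that the 2-pentyl member would have the lower barrier holds: the barrier in electronic energy above the reactant at its lowest located minimum at ωB97M-V/def2-TZVP//B3LYP-D3(BJ)/def2-SVP in the gas phase for the 1-(methoxycarbonyl)ethyl member, 54.1 kcal/mol, is higher than that for the 2-pentyl member, 50.2 kcal/mol. For the width of the gap, the blind forecast of 3.0 kcal/mol for the gap by which the 2-pentyl member would lie below the other, both barriers taken in electronic energy above the reactant at its lowest located minimum at ωB97M-V/def2-TZVP//B3LYP-D3(BJ)/def2-SVP in the gas phase, came out 0.9 kcal/mol too small, which counts as a hit. I commit to the effect of the change: the barrier in electronic energy above the reactant at its lowest located minimum at ωB97M-V/def2-TZVP//B3LYP-D3(BJ)/def2-SVP in the gas phase of the 2-pentyl member lies 3.9 kcal/mol below that of the 1-(methoxycarbonyl)ethyl member. The barrier in electronic energy above the reactant at its lowest located minimum at B3LYP-D3(BJ)/def2-SVP in the gas phase for the 2-pentyl member, 46.6 kcal/mol, is lower than that for the 1-(methoxycarbonyl)ethyl member, 48.3 kcal/mol.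

Now the transition states. By bond order is meant the Wiberg bond order in the IAO basis, by charge the IAO charge, at B3LYP-D3(BJ)/def2-SVP. The group stands on C8. I ask about C8-O6 now. C8-O6 at the transition state of the 1-(methoxycarbonyl)ethyl member, 2.02 Å, is shorter than that bond at the transition state of the 2-pentyl member, 2.09 Å.

Then H5, moving from C5 to O7. The two members are about the same in the H5-O7 distance, the H5-C5 distance, the charge on H5 and the charge on C5, all at the transition state. In one member I can place the two bonds to H5: H5-C5 and H5-O7 are about equally far along at the transition state of the 1-(methoxycarbonyl)ethyl member. Across the whole step, the transition state is central in both members.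

Now O6 and O7, the two oxygens around C9. The charge on O6 at the transition state of the 1-(methoxycarbonyl)ethyl member, -0.46 e, is more positive than that at the transition state of the 2-pentyl member, -0.49 e. At O7 the two transition states carry a charge of -0.47 e on O7 at the transition state of the 2-pentyl member and a charge of -0.45 e on O7 at the transition state of the 1-(methoxycarbonyl)ethyl member.

Where does the step end? The reaction energy in electronic energy between the separate, relaxed molecules of the two sides at ωB97M-V/def2-TZVP//B3LYP-D3(BJ)/def2-SVP in the gas phase for the 2-pentyl member, 20.9 kcal/mol, is higher than that for the 1-(methoxycarbonyl)ethyl member, 17.6 kcal/mol.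

That leaves C8, the atom that bears the group. The charge on C8 at the transition state of the 2-pentyl member, 0.12 e, is more positive than that at the transition state of the 1-(methoxycarbonyl)ethyl member, 0.05 e.

Does the charge on C8 go along with the barrier in this pair?

In this pair the lower barrier in electronic energy above the reactant at its lowest located minimum at ωB97M-V/def2-TZVP//B3LYP-D3(BJ)/def2-SVP in the gas phase goes with the more positive charge on C8 at the transition state.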